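Start where nothing has changed yet and ask only what the drawings allow. One partner is `Cl[C:8]#[N+:1][O-:6]`: a chain of chlorine, C8, N1 and O6, with a formal positive charge on N1 and a formal negative charge on O6. The other is `CC(=O)[C:9]1=[CH:5]C(=O)C=CC1=O`: a six-membered ring with two ring carbonyl groups, in which C9 carries an acetyl group and is joined to C5 by a double bond. The product is `CC(=O)[C@@:9]12C(=O)C=CC(=O)[C@@H:5]1[O:6][N:1]=[C:8]2Cl`.

What has to happen between these drawings? C8-C9 forms and O6-C5 forms. That closes a new five-membered ring on the edge of the old one. C8-N1 drops to a double bond, and C9-C5 drops to a single bond. At the transition state the reacting atoms form a ring of five atoms, and a carbonyl group conjugated with the reacting C9-C5 double bond lies s-cis to that bond.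

The drawings leave several things open. Does the path hold an intermediate? Where on it does the transition state lie? How far have the two new bonds come there, each against the other? How high is the barrier?

Two conventions are needed to read any answer. For the bonds, bond orders are Wiberg bond orders in the IAO basis. For the energies, barriers are counted from the complex of the two partners; unless something else is named they are given in electronic energy, in the gas phase, at B3LYP-D3(BJ)/def2-SVP.

The thing to look at near the reactant end is the pair of gaps that must close, carbon to carbon and oxygen to carbon. In the calculation, 3% into the stretch of the path in which the bonds change, the electronic energy at B3LYP-D3(BJ)/def2-SVP in the gas phase stands at 3.9 kcal/mol above the complex of the two partners; C8-C9 is 2.64 Å long (bond order 0.05), O6-C5 is 2.50 Å long (0.07).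

What must be known next is the form of the path as a whole. The computed profile settles this: the path runs in one stage.

Then the position of the top. On the computed path, the transition state lies at 34% of the stretch of the path in which the bonds change. A sceptic asks whether a position along a path says anything about the bonds themselves. On that count, judged by how far the bond changes have come, the transition state is early.

Now the two new bonds against each other. Is one of them carrying the event at the top? The bond orders say that at the transition state, O6-C5 and C8-C9 are about equally far along. The same question can be put further along, at the mark where each bond passes the middle of its change: C8-C9 is half changed at 54% of the stretch of the path in which the bonds change, and O6-C5 is half changed at 54% of that stretch.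

How high is the top? The path's own answer is a barrier of 8.3 kcal/mol in electronic energy above the complex of the two partners at B3LYP-D3(BJ)/def2-SVP in the gas phase. One method alone is thin evidence for a height, and a second energy on the same geometry yields a barrier of 10.5 kcal/mol in electronic energy above the complex of the two partners at ωB97M-V/def2-TZVP//B3LYP-D3(BJ)/def2-SVP in the gas phase.

What remains is the product end, where the same two distances and the energy are the things to read. There, 99% into the stretch of the path in which the bonds change, the electronic energy at B3LYP-D3(BJ)/def2-SVP in the gas phase stands at 28.6 kcal/mol below the complex of the two partners; C8-C9 is 1.59 Å long (bond order 0.90), O6-C5 is 1.53 Å long (0.86).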